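Notes to self: start from the drawing of the 3-furyl member, `C[C:5]1(C)[C:7](=O)[O:9][C@@H:8]1c1ccoc1`. The ring is four-membered. Around it run C5, C7, O9 and C8. C5 carries two methyl groups, C7 is the carbonyl carbon, O9 is the ring oxygen, and C8 carries one hydrogen plus the 3-furyl ring. The formyl member has the same ring with a formyl group on C8: `C[C:5]1(C)[C:7](=O)[O:9][C@@H:8]1C=O`. That group is the one change, and it sits directly on a reacting atom.

The reaction as drawn: `C[C:5]1(C)[C:7](=O)[O:9][C@@H:8]1c1ccoc1>>C[C:5](C)=[CH:8]c1ccoc1.O=[C:7]=[O:9]`. Reading it off, C5-C7 breaks, C8-O9 breaks, C5-C8 rises to a double bond, and O9-C7 rises to a double bond in the carbon dioxide that leaves. The formyl member does the same and ends in `CC(C)=CC=O`.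

The forecaster reasoned that C8-O9 would be the polar part of the step. It thought that C8 would take on partial positive character as O9 departed. It expected the 3-furyl ring to feed electron density into C8. It expected the formyl group to withdraw density from C8 and to make the cleavage harder. The forecaster concluded that the 3-furyl member should have the lower barrier, and it guessed a size for the gap.

Energies are given in electronic energy at ωB97M-V/def2-TZVP//B3LYP-D3(BJ)/def2-SVP in the gas phase, unless something else is named, and a barrier is counted from the reactant at its lowest located minimum. The blind forecast that the 3-furyl member would have the lower barrier holds: the barrier in electronic energy above the reactant at its lowest located minimum at ωB97M-V/def2-TZVP//B3LYP-D3(BJ)/def2-SVP in the gas phase for the formyl member, 47.2 kcal/mol, is higher than that for the 3-furyl member, 39.4 kcal/mol. On size, the blind forecast of 5.0 kcal/mol for the gap by which the 3-furyl member would lie below the other, both barriers taken in electronic energy above the reactant at its lowest located minimum at ωB97M-V/def2-TZVP//B3LYP-D3(BJ)/def2-SVP in the gas phase, came out 2.8 kcal/mol too small. Going by the calculation, the barrier in electronic energy above the reactant at its lowest located minimum at ωB97M-V/def2-TZVP//B3LYP-D3(BJ)/def2-SVP in the gas phase of the formyl member lies 7.8 kcal/mol above that of the 3-furyl member.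

Now C8-O9 at each transition state, the bond at the changed carbon. The bond orders are of Wiberg's kind, in the IAO basis, at B3LYP-D3(BJ)/def2-SVP. In the optimised structures, C8-O9 at the transition state of the 3-furyl member, 2.24 Å, is longer than that bond at the transition state of the formyl member, 2.11 Å. For progress in bond order, the share of its change in bond order that C8-O9 has made at the transition state of the 3-furyl member, 82%, is larger than that at the transition state of the formyl member, 76%.

Then C5-C7, the ring bond between the dimethyl carbon and the carbonyl carbon. In distance, C5-C7 at the transition state of the formyl member, 1.79 Å, is longer than that bond at the transition state of the 3-furyl member, 1.72 Å. For progress on this bond, the share of its change in bond order that C5-C7 has made at the transition state of the 3-furyl member, 32%, is smaller than that at the transition state of the formyl member, 41%. Taking each member alone, at the transition state of the 3-furyl member, C8-O9 is further along than C5-C7, and C8-O9 is further along than C5-C7 at the transition state of the formyl member. On where the saddle point sits along the path, the transition state is central in both members.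

At the end of the step, with both products apart, the reaction energy in electronic energy between the separate, relaxed molecules of the two sides at ωB97M-V/def2-TZVP//B3LYP-D3(BJ)/def2-SVP in the gas phase for the formyl member, -13.7 kcal/mol, is lower than that for the 3-furyl member, -9.3 kcal/mol. There is one more pair of barriers to note: the barrier in electronic energy above the reactant at its lowest located minimum at B3LYP-D3(BJ)/def2-SVP in the gas phase for the 3-furyl member, 32.6 kcal/mol, is lower than that for the formyl member, 40.5 kcal/mol.

And the C5-C7 distance at the transition state: does it go with the barrier in this pair?

In this pair the lower barrier in electronic energy above the reactant at its lowest located minimum at ωB97M-V/def2-TZVP//B3LYP-D3(BJ)/def2-SVP in the gas phase goes with the shorter C5-C7 distance at the transition state.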